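`C/[N:8]=[N+:4](\C)[N-:1]C.FC(F)(F)[C:5]#[C:7]C(F)(F)F>>C[N:8]1[N:4](C)[N:1](C)[C:7](C(F)(F)F)=[C:5]1C(F)(F)F`

`COC(=O)[N-:1]/[N+:4](C)=[N:8]/C.FC(F)(F)[C:5]#[C:7]C(F)(F)F>>COC(=O)[N:1]1[N:4](C)[N:8](C)[C:5](C(F)(F)F)=[C:7]1C(F)(F)F`

Taken from left to right as drawn, the one reaction is a 1,3-dipolar cycloaddition of an azimine to an alkyne and so is the other.

The methyl member and the methoxycarbonyl member share their alkyne, whose triply bonded atoms C5 and C7 each carry a trifluoromethyl group, and the nitrogen chain of their azimine, in which N4 stands between N8 and N1. On the left-hand side of each reaction stand two separate molecules, the azimine and the alkyne. In the azimine, N8 is doubly bonded to N4, N4 bears a positive formal charge and N1 a negative one. On the right-hand side of each reaction stands one molecule with a ring of five atoms: N1, N4, N8, C5 and C7. The right-hand side has two bonds that the left-hand side lacks: N8-C5 forms and N1-C7 forms. N8-N4 drops to a single bond. The triple bond between C5 and C7 is gone, and a double bond joins these two atoms in the ring. The formal charges on N4 and N1 are gone as well. The one group that is changed sits on N1, an atom that gains a new bond. In the methyl member, N1 bears a methyl group on each side of the reaction. In the methoxycarbonyl member, N1 bears a methoxycarbonyl group on each side, bound through its carbonyl carbon. On the left-hand side, this atom is the negatively charged end of the azimine; on the right-hand side, it is the ring atom bonded to N4 and C7.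

What is compared throughout is the reaction energy at B3LYP-D3(BJ)/def2-SVP in the gas phase; the structures of reactants and products were optimised once, at B3LYP-D3(BJ)/def2-SVP, and their harmonic frequencies come from that level too; for both members the reaction energy is taken between the separate, relaxed molecules of the two sides, right-hand side less left-hand side; lower means further towards the negative; at 1.0 kcal/mol or less apart, two reaction energies are too close to call; each free energy is that of ideal gases at 1 atm and 298.15 K; where two molecules become one, the free motion of two is traded for vibration in one, and the entropy so lost puts the reaction energy in free energy above the electronic one. In electronic energy the methyl member shows a reaction energy of -63.5 kcal/mol, the methoxycarbonyl member one of -71.5 kcal/mol; the two differ by 8.0 kcal/mol, with the methoxycarbonyl member the lower. In free energy, -47.4 kcal/mol is computed as the reaction energy of the methyl member, -53.6 kcal/mol as that of the methoxycarbonyl member, so that the methoxycarbonyl member lies 6.2 kcal/mol lower. Subtracting the methyl member's reaction energy from the methoxycarbonyl member's gives the energy of a formal exchange: the methoxycarbonyl member's reaction forwards, the methyl member's backwards. The step from electronic energy to free energy changes the reaction energy of the methyl member by +16.1 kcal/mol and that of the methoxycarbonyl member by +17.9 kcal/mol: the difference goes from -8.0 kcal/mol to -6.2 kcal/mol, a change of 1.8 kcal/mol. Within the class (570 counted pairs from 377 reactions), the median shift of a reaction energy is 17.1 kcal/mol in size, the median change of a difference 0.7 kcal/mol; eight in ten differences change by 1.3 kcal/mol or less; ranking is possible in electronic energy for 447 pairs: in free energy the ranking comes out the same in 418, opposite in 1, too close to call in 28; this pair was itself counted. In the case of one more pair from this class, take the difference in free energy to be its value in electronic energy: within 1.3 kcal/mol of that value eight times out of ten; the lower member stays the lower in 418 of 447 pairs that can be ranked; the 0.7 kcal/mol of a difference compares with 17.1 kcal/mol for a reaction energy on its own: at least double; the counts compare one setting with the other and give no verdict on the harmonic treatment. This pair: a change of 1.8 kcal/mol in the difference, outside the 1.3 kcal/mol that covers eight pairs in ten; and the methoxycarbonyl member keeps the lower reaction energy from electronic energy to free energy.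

How often such an estimate holds was counted on some computed cases of the class; for further cases it may hold less often.

On the same geometries the more reliable ωB97M-V/def2-TZVP gives electronic reaction energies of -62.4 kcal/mol for the methyl member and -69.4 kcal/mol for the methoxycarbonyl member.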